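`C/[N+:5]([CH2-:6])=[CH:2]\C#N.COC(=O)[CH:9]=[CH2:4]`

The bonds to be made, C2-C4 and C6-C9, are read from the reaction `C/[N+:5]([CH2-:6])=[CH:2]\C#N.COC(=O)[CH:9]=[CH2:4]>>COC(=O)[C@H:9]1[CH2:6][N:5](C)[C@@H:2](C#N)[CH2:4]1`. The step drawn here, read from left to right, is a 1,3-dipolar cycloaddition of an azomethine ylide to an alkene.

What stands on the left? The ylide is `C/[N+:5]([CH2-:6])=[CH:2]\C#N`. N5 carries a formal positive charge, a methyl group and a double bond to C2, which bears the cyano group. C6 is a methylene end bonded to N5, with a formal negative charge. The alkene is `COC(=O)[CH:9]=[CH2:4]`: C4 is its methylene end, and C9 bears the methyl ester group.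

What stands on the right? The product is `COC(=O)[C@H:9]1[CH2:6][N:5](C)[C@@H:2](C#N)[CH2:4]1`, a neutral pyrrolidine. Its ring of five atoms runs from N5 through C2, C4, C9 and C6 back to N5.

Which bonds are gone? No link between two atoms is lost outright. C4-C9 drops to a single bond, and the double bond between N5 and C2 of the ylide is a single bond in the product.

Which atoms are stereocentres on the product side? C2 and C9 are, each bonded to one hydrogen, one substituent and two ring atoms.

One set of geometries, optimised at B3LYP-D3(BJ)/def2-SVP, serves both levels; by reaction energy is meant the difference between the separate, relaxed molecules of the two sides; all energies are electronic energies in the gas phase. From B3LYP-D3(BJ)/def2-SVP to B3LYP-D3(BJ)/def2-TZVP this step's reaction energy goes from -56.8 kcal/mol to -49.2 kcal/mol: the reaction energy shifts by +7.6 kcal/mol. For this class (449 counted steps), the median shift is +6.7 kcal/mol, with eight of ten between +5.9 kcal/mol and +8.0 kcal/mol; this step is among those counted and lies inside that span. On a further step of the class, the estimate of the reaction energy at B3LYP-D3(BJ)/def2-TZVP is the value at B3LYP-D3(BJ)/def2-SVP plus 6.7 kcal/mol, give or take 1.3 kcal/mol, that span's farthest reach from its median; it is the shift's spread that the margin measures: how near either level comes to the true value is another matter. On this step: -56.8 kcal/mol plus 6.7 kcal/mol gives -50.1 kcal/mol, against -49.2 kcal/mol at B3LYP-D3(BJ)/def2-TZVP; 0.9 kcal/mol apart, inside the margin. B3LYP-D3(BJ)/def2-TZVP puts this step's reaction energy too high: on the same geometries ωB97M-V/def2-TZVP gives -63.5 kcal/mol.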